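`CCOc1cccc([C:8]#[N+:7][S-:2])c1.Br[C:5]#[CH:9]`

Notes to self, on one saddle point and its many barriers. C8 carries the ethoxyphenyl ring, with the ethoxy group meta to the point of attachment. N7 stands next to C8 with a formal plus charge, and S2 ends the chain with a formal minus charge. In the partner, C5 carries the bromine and C9 the hydrogen. The whole step as drawn: `CCOc1cccc([C:8]#[N+:7][S-:2])c1.Br[C:5]#[CH:9]>>CCOc1cccc(-[c:8]2[n:7][s:2][c:5](Br)[cH:9]2)c1`. The two new bonds are C8-C9 and S2-C5. The product holds a five-membered ring of sulfur, nitrogen and three carbons. C5 keeps its bromine, and C8 keeps its aryl group.

The step drawn here, read from left to right, is a 1,3-dipolar cycloaddition of a nitrile sulfide to an alkyne.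

How high is the barrier of this step? Which number is that, once the kind of energy changes? And how far does it move with level and with solvent?

Barriers are counted from the separated molecules; unless something else is named they are given in electronic energy, in the gas phase, at ωB97M-V/def2-TZVP//B3LYP-D3(BJ)/def2-SVP. The calculation gives a barrier of 13.0 kcal/mol in electronic energy above the separated molecules at ωB97M-V/def2-TZVP//B3LYP-D3(BJ)/def2-SVP in the gas phase.

Now the kinds of energy, one at a time. Next in line stands a barrier of 13.3 kcal/mol in electronic energy with zero-point energy above the separated molecules at ωB97M-V/def2-TZVP//B3LYP-D3(BJ)/def2-SVP in the gas phase. The thermal step brings a barrier of 13.0 kcal/mol in enthalpy above the separated molecules at ωB97M-V/def2-TZVP//B3LYP-D3(BJ)/def2-SVP in the gas phase.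

The free energy of activation is the difference in Gibbs free energy between the saddle point and the separated reactants in their standard state, the quantity that enters a rate through transition state theory. The plain harmonic treatment yields a barrier of 24.0 kcal/mol in free energy (harmonic, 1 atm) above the separated molecules at ωB97M-V/def2-TZVP//B3LYP-D3(BJ)/def2-SVP in the gas phase. The treatment of the low modes is the next switch, and it brings a barrier of 25.1 kcal/mol in free energy (low modes after Grimme, 1 atm) above the separated molecules at ωB97M-V/def2-TZVP//B3LYP-D3(BJ)/def2-SVP in the gas phase. Then comes the standard state. The harmonic route ends at a barrier of 22.1 kcal/mol in free energy (harmonic, 1 M) above the separated molecules at ωB97M-V/def2-TZVP//B3LYP-D3(BJ)/def2-SVP in the gas phase. The Grimme route ends at a barrier of 23.2 kcal/mol in free energy (low modes after Grimme, 1 M) above the separated molecules at ωB97M-V/def2-TZVP//B3LYP-D3(BJ)/def2-SVP in the gas phase.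

Next the level, with the geometries kept. On the geometries optimised at B3LYP-D3(BJ)/def2-SVP, the saddle point's and those of the minima on both sides, the barrier in electronic energy above the separated molecules in the gas phase comes to 8.8 kcal/mol at B3LYP-D3(BJ)/def2-SVP, 13.1 kcal/mol at M06-2X/6-31G(d), 12.8 kcal/mol at ωB97X-D/def2-SVP and 13.0 kcal/mol at ωB97M-V/def2-TZVP. Measured against the geometry's own level, in electronic energy in the gas phase, the change from B3LYP-D3(BJ)/def2-SVP to M06-2X/6-31G(d)//B3LYP-D3(BJ)/def2-SVP raises the barrier, counted from the separated molecules, by 4.3 kcal/mol. The other double-zeta comparison runs the same way: in electronic energy in the gas phase, the change from B3LYP-D3(BJ)/def2-SVP to ωB97X-D/def2-SVP//B3LYP-D3(BJ)/def2-SVP raises the barrier, counted from the separated molecules, by 4.0 kcal/mol.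

Continuum solvent comes last. One solvent, two models: going from the gas phase to a conductor-like polarizable continuum model of toluene at B3LYP-D3(BJ)/def2-SVP, in electronic energy, raises the barrier, counted from the separated molecules, by 1.1 kcal/mol, and going from the gas phase to the SMD (solvation model based on density) continuum model of toluene at B3LYP-D3(BJ)/def2-SVP, in electronic energy, raises the barrier, counted from the separated molecules, by 1.4 kcal/mol. The other solvent, same two models: going from the gas phase to a conductor-like polarizable continuum model of acetonitrile at B3LYP-D3(BJ)/def2-SVP, in electronic energy, raises the barrier, counted from the separated molecules, by 2.1 kcal/mol, and going from the gas phase to the SMD (solvation model based on density) continuum model of acetonitrile at B3LYP-D3(BJ)/def2-SVP, in electronic energy, raises the barrier, counted from the separated molecules, by 1.7 kcal/mol.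

And where does the step lead? The step has a reaction energy of -75.8 kcal/mol in electronic energy between the minima at the two ends of the path at B3LYP-D3(BJ)/def2-SVP in the gas phase. It also has a reaction energy of -84.1 kcal/mol in electronic energy between the minima at the two ends of the path at ωB97M-V/def2-TZVP//B3LYP-D3(BJ)/def2-SVP in the gas phase.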